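Student: Which bond closes the ring in this step, and how high is the climb?

Tutor: Start from the drawing, `C[C-:7]([CH:9]=[CH2:5])[N+:3]#[C:1]c1ccoc1>>C[C:7]1=[CH:9][CH2:5][C:1](c2ccoc2)=[N:3]1`. On the left, C7 carries the formal negative charge. It bears a methyl group, a vinyl group made up of C9 and C5, and N3, which carries the formal positive charge. N3 is triple-bonded to C1, and C1 bears a furan ring. The two ends of this chain are therefore C5, a methylene end, and C1, the carbon with the furan ring.

As drawn, from left to right, this step is a 1,5-electrocyclisation of a C-vinyl nitrile ylide.

Now count what changes in the drawing. One bond forms, C1-C5, and it closes a five-membered ring of C1, N3, C7, C9 and C5. No bond breaks. C7-C9 rises to a double bond, C9-C5 drops to a single bond and C1-N3 drops from a triple to a double bond. Throughout, bond orders are Wiberg bond orders in the IAO basis and charges are IAO charges, at B3LYP-D3(BJ)/def2-SVP.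

That leaves some open questions. How close do the two ends stand at the transition state? How far has the new bond come there? Does charge shift at either end as they meet?

The calculation places C1 and C5 at a C1-C5 distance of 2.43 Å at the transition state, on the way to a C1-C5 distance of 1.51 Å at the product end of the path. The new bond carries a bond order of 0.32 for C1-C5 at the transition state, and C1-C5 has made 25% of its change in bond order. Along the chain, the bonds stand at a bond order of 1.32 for C7-C9, a bond order of 1.58 for C9-C5 and a bond order of 1.38 for C7-N3.

For the end with the furan ring, the computed charges are a charge of -0.07 e on C1 at the reactant end of the path and a charge of 0.01 e on C1 at the transition state. The methylene end has a charge of -0.30 e on C5 at the reactant end of the path and a charge of -0.32 e on C5 at the transition state.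

Where does this saddle point lie between the two ends of the step? The transition state is early, and the path runs in one stage.

Now the energies. For these, the setting, unless another is named: enthalpy, ωB97M-V/def2-TZVP//B3LYP-D3(BJ)/def2-SVP, the gas phase, with a barrier measured from the reactant at its lowest located minimum.

How high is the climb? The calculation gives a barrier of 7.3 kcal/mol above the reactant at its lowest located minimum, in enthalpy at ωB97M-V/def2-TZVP//B3LYP-D3(BJ)/def2-SVP in the gas phase.

And where does the step end? It closes with a reaction energy that comes to -51.2 kcal/mol between the reactant and the product, each at its lowest located minimum, in enthalpy at ωB97M-V/def2-TZVP//B3LYP-D3(BJ)/def2-SVP in the gas phase.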